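Start with the drawing: `c1cc([C:1]#[C:3][CH2:4][S:9][CH:7]=[CH2:8])co1>>c1cc([C:1]([CH2:8][CH:7]=[S:9])=[C:3]=[CH2:4])co1`. C1 is an alkyne carbon and carries the furan ring. Its partner C3 is joined to the methylene carbon C4, and C4 is bonded to the sulfur S9. S9 in turn carries the vinyl group, made up of C7 and its methylene end C8. The furan ring is drawn alike on both sides.

On the right-hand side, C8 is bonded to C1 and the sulfur has left C4. So C8-C1 forms and S9-C4 breaks. C7-S9 rises to a double bond, C8-C7 drops to a single bond, C1-C3 drops from a triple to a double bond, and C4-C3 rises to a double bond. At the transition state the reacting atoms form a ring of six atoms.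

The step drawn here, read from left to right, is a propargyl Claisen-type [3,3]-sigmatropic rearrangement to an allene.

How high is the barrier of this step? And when a chemist quotes that barrier, how far does the figure move with the kind of energy chosen?

Energies are given in electronic energy at ωB97M-V/def2-TZVP//B3LYP-D3(BJ)/def2-SVP in the gas phase and a barrier is counted from the reactant at its lowest located minimum, unless something else is named. For the saddle point of this step, the calculation finds a barrier that comes to 29.0 kcal/mol above the reactant at its lowest located minimum, in electronic energy at ωB97M-V/def2-TZVP//B3LYP-D3(BJ)/def2-SVP in the gas phase.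

The vibrations come in next, and the first entry is a barrier that comes to 28.3 kcal/mol above the reactant at its lowest located minimum, in electronic energy with zero-point energy at ωB97M-V/def2-TZVP//B3LYP-D3(BJ)/def2-SVP in the gas phase. Going from electronic energy to electronic energy with zero-point energy at B3LYP-D3(BJ)/def2-SVP in the gas phase moves the barrier, counted from the reactant at its lowest located minimum, by 0.7 kcal/mol: the two values count as about the same.

Enthalpy is the next stop on the way, with a barrier that comes to 27.6 kcal/mol above the reactant at its lowest located minimum, in enthalpy at ωB97M-V/def2-TZVP//B3LYP-D3(BJ)/def2-SVP in the gas phase. Going from electronic energy to enthalpy at B3LYP-D3(BJ)/def2-SVP in the gas phase lowers the barrier, counted from the reactant at its lowest located minimum, by 1.4 kcal/mol.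

Free energy is the figure a synthetic chemist tends to ask for, and here the step has a barrier that comes to 30.4 kcal/mol above the reactant at its lowest located minimum, in free energy (harmonic, 1 atm) at ωB97M-V/def2-TZVP//B3LYP-D3(BJ)/def2-SVP in the gas phase. Going from electronic energy to free energy (harmonic, 1 atm) at B3LYP-D3(BJ)/def2-SVP in the gas phase raises the barrier, counted from the reactant at its lowest located minimum, by 1.4 kcal/mol.

The low modes can also be handled another way, which leaves a barrier that comes to 29.5 kcal/mol above the reactant at its lowest located minimum, in free energy (low modes after Grimme, 1 atm) at ωB97M-V/def2-TZVP//B3LYP-D3(BJ)/def2-SVP in the gas phase. Going from electronic energy to free energy (low modes after Grimme, 1 atm) at B3LYP-D3(BJ)/def2-SVP in the gas phase moves the barrier, counted from the reactant at its lowest located minimum, by 0.5 kcal/mol: the two values count as about the same.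

One choice remains. For a dissolved species, the standard state of a free energy is the reference concentration at which that species is taken to be present.

With that reference changed, the calculation has a barrier that comes to 30.4 kcal/mol above the reactant at its lowest located minimum, in free energy (harmonic, 1 M) at ωB97M-V/def2-TZVP//B3LYP-D3(BJ)/def2-SVP in the gas phase. The other handling of the low modes stands at a barrier that comes to 29.5 kcal/mol above the reactant at its lowest located minimum, in free energy (low modes after Grimme, 1 M) at ωB97M-V/def2-TZVP//B3LYP-D3(BJ)/def2-SVP in the gas phase.

Where does the step lead? The step has a reaction energy that comes to -5.4 kcal/mol between the minima at the two ends of the path, in electronic energy at B3LYP-D3(BJ)/def2-SVP in the gas phase. It also has a reaction energy that comes to -3.1 kcal/mol between the minima at the two ends of the path, in electronic energy at ωB97M-V/def2-TZVP//B3LYP-D3(BJ)/def2-SVP in the gas phase.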